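`C[C:7](CC#N)=[CH2:6].N#Cc1cccc([C:5](=[O:2])[O:1][OH:8])c1`

On the board we have two alkenes. On C7 of `C[C:7](CC#N)=[CH2:6]` sit a methyl group and a cyanomethyl group, on C7 of `C[C:7](Cl)=[CH2:6]` sit a methyl group and a chlorine, and C6 is a bare methylene end in both. The oxidant in both is the peracid `N#Cc1cccc([C:5](=[O:2])[O:1][OH:8])c1`, with O8 at the end of the peroxide unit and H8 on O8. We write the step for the cyanomethyl alkene as `C[C:7](CC#N)=[CH2:6].N#Cc1cccc([C:5](=[O:2])[O:1][OH:8])c1>>C[C@:7]1(CC#N)[CH2:6][O:8]1.N#Cc1cccc([C:5]([OH:2])=[O:1])c1`. Reading across, O8 leaves O1 and binds C6 and C7, and H8 moves from O8 to O2.

The one change is the group on C7, an atom that gains a bond to O8. Chlorine stands directly on it in the chloro member, and in the cyanomethyl member a saturated carbon stands between C7 and the cyano group.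

The forecaster reasoned that the peracid should act as an electrophile, and that any group pulling density from the double bond should raise the barrier. It expected chlorine to pull strongly on the very carbon under attack, and it thought the lone pairs of chlorine would give back too little. It expected the cyano group to reach the double bond only in damped form. The forecaster concluded that the cyanomethyl member should have the lower barrier, and it also judged what size the gap would have.

What follows is electronic energy at ωB97M-V/def2-TZVP on geometries from B3LYP-D3(BJ)/def2-SVP in the gas phase wherever nothing else is named, with each barrier counted from the separated molecules. The blind forecast that the cyanomethyl member would have the lower barrier holds: the barrier in electronic energy above the separated molecules at ωB97M-V/def2-TZVP//B3LYP-D3(BJ)/def2-SVP in the gas phase for the chloro member, 23.2 kcal/mol, is higher than that for the cyanomethyl member, 21.3 kcal/mol. As for the size of the gap, the blind forecast of 3.0 kcal/mol for the gap by which the cyanomethyl member would lie below the other, both barriers taken in electronic energy above the separated molecules at ωB97M-V/def2-TZVP//B3LYP-D3(BJ)/def2-SVP in the gas phase, came out 1.1 kcal/mol too large, which counts as a hit. Stated as the effect of the group on C7, the barrier in electronic energy above the separated molecules at ωB97M-V/def2-TZVP//B3LYP-D3(BJ)/def2-SVP in the gas phase of the cyanomethyl member lies 1.9 kcal/mol below that of the chloro member.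

Now we look at the two saddle points. By bond order is meant the Wiberg bond order in the IAO basis, by charge the IAO charge, at B3LYP-D3(BJ)/def2-SVP. Where on the path do they stand? The transition state is early in both members.

We begin at C7, the atom that carries the change. For its new bond to O8, the share of its change in bond order that C7-O8 has made at the transition state of the chloro member, 21%, is smaller than that at the transition state of the cyanomethyl member, 29%. At the methylene end, the share of its change in bond order that C6-O8 has made at the transition state of the chloro member, 41%, is larger than that at the transition state of the cyanomethyl member, 34%. Now we set each member against itself: C6-O8 is further along than C7-O8 at the transition state of the chloro member, and C6-O8 and C7-O8 are about equally far along at the transition state of the cyanomethyl member.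

What charge sits on the atom we changed? The charge on C7 at the transition state of the cyanomethyl member, 0.15 e, is more positive than that at the transition state of the chloro member, 0.09 e.

Next we turn to the peroxide unit and the moving proton. Here at the transition state of the chloro member, H8-O2 is less advanced than O8-O1, and at the transition state of the cyanomethyl member, H8-O2 is less advanced than O8-O1. Across the two members, the two members are about the same in the share of its change in bond order that H8-O2 has made, the share of its change in bond order that O8-H8 has made, the share of its change in bond order that O8-O1 has made, the charge on C6, the charge on O8, the charge on H8, the charge on O1 and the charge on O2, all at the transition state.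

Where does the step end? For the two sides of the reaction, the reaction energy in electronic energy between the separate, relaxed molecules of the two sides at ωB97M-V/def2-TZVP//B3LYP-D3(BJ)/def2-SVP in the gas phase for the chloro member, -51.7 kcal/mol, and that for the cyanomethyl member, -52.5 kcal/mol, are about the same.

For a last look at the barriers, the barrier in electronic energy above the separated molecules at B3LYP-D3(BJ)/def2-SVP in the gas phase for the chloro member, 12.2 kcal/mol, is higher than that for the cyanomethyl member, 10.4 kcal/mol.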